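The ring drawn in `C=[C:1]1C[C:2](O)=[C:8](C)[N:5]1C` has five members. N5 carries a methyl group and is bonded to both C1 and C8. C1 bears a methylene group outside the ring, C8 bears a methyl group, and C2 bears the hydroxyl group and is drawn with a double bond to C8. A ring methylene links C1 and C2. With labels the step is written `C=[C:1]1C[C:2](O)=[C:8](C)[N:5]1C>>C=[C:1]1C[C:2]1(O)/[C:8](C)=[N:5]/C`.

Read from these structures, C2-C1 forms and N5-C1 breaks. C2-C8 drops to a single bond, and N5-C8 rises to a double bond. The product `C=[C:1]1C[C:2]1(O)/[C:8](C)=[N:5]/C` is therefore a three-membered carbon ring made of C1, the methylene carbon and C2, which keeps its hydroxyl group and now carries the open chain that ends in N5. At the saddle point the reacting atoms C1, C2, C8 and N5 form a ring of four atoms.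

The saddle point and the minima on both sides of it were optimised at B3LYP-D3(BJ)/def2-SVP, and every other level enters as a single point on those geometries. Two questions are open. How high is the barrier of this ring contraction? By how much does the number differ among the levels applied to this one saddle point?

As a convention for what comes next, barriers are counted from the minimum at the reactant end of the path; unless something else is named they are given in electronic energy, in the gas phase, at B3LYP-D3(BJ)/def2-SVP. The optimisation level itself yields an 82.9 kcal/mol barrier in electronic energy above the minimum at the reactant end of the path at B3LYP-D3(BJ)/def2-SVP in the gas phase. For the barriers side by side, with the saddle point and the minima on both sides kept as optimised at B3LYP-D3(BJ)/def2-SVP, the barrier in electronic energy above the minimum at the reactant end of the path in the gas phase comes to 82.9 kcal/mol at B3LYP-D3(BJ)/def2-SVP, 81.9 kcal/mol at B3LYP/def2-SVP, 85.5 kcal/mol at M06-2X/def2-TZVP and 84.7 kcal/mol at ωB97M-V/def2-TZVP.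

The reaction energy is taken in the same order of levels. The geometry's own level gives a reaction energy in electronic energy between the minima at the two ends of the path at B3LYP-D3(BJ)/def2-SVP in the gas phase that comes to 37.2 kcal/mol. Leaving out the dispersion term gives a reaction energy in electronic energy between the minima at the two ends of the path at B3LYP/def2-SVP//B3LYP-D3(BJ)/def2-SVP in the gas phase that comes to 35.9 kcal/mol. The next single point yields a reaction energy in electronic energy between the minima at the two ends of the path at M06-2X/def2-TZVP//B3LYP-D3(BJ)/def2-SVP in the gas phase that comes to 33.2 kcal/mol. The remaining one yields a reaction energy in electronic energy between the minima at the two ends of the path at ωB97M-V/def2-TZVP//B3LYP-D3(BJ)/def2-SVP in the gas phase that comes to 33.9 kcal/mol.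

The differences against the geometry's own level remain. On the dispersion term, at B3LYP-D3(BJ)/def2-SVP, in electronic energy, the D3(BJ) dispersion term moves the barrier, counted from the minimum at the reactant end of the path, by 0.9 kcal/mol, which counts as about the same. For the next level, in electronic energy in the gas phase, the change from B3LYP-D3(BJ)/def2-SVP to M06-2X/def2-TZVP//B3LYP-D3(BJ)/def2-SVP raises the barrier, counted from the minimum at the reactant end of the path, by 2.6 kcal/mol. For the remaining level, in electronic energy in the gas phase, the change from B3LYP-D3(BJ)/def2-SVP to ωB97M-V/def2-TZVP//B3LYP-D3(BJ)/def2-SVP raises the barrier, counted from the minimum at the reactant end of the path, by 1.8 kcal/mol.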